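The forecaster's first thought on seeing `c1cccc(Cn2c([c:5](c(cc2)OCc2ccccc2)[CH:8]=[CH2:9])=O)c1.C1CCCC[CH:2]1>>C1CCCC[CH:2]1[CH2:9][CH:8][c:5]1c(=O)n(ccc1OCc1ccccc1)Cc1ccccc1` was of where the unpaired electron would sit. The drawing shows an attack of a carbon radical at the methylene carbon of a vinyl arene.

What has to be settled before a height can be named? The forecaster reasoned that the cyclohexyl radical would attack C9 because that end would be open and attack there would leave a radical conjugated with the ring. It thought C8 would behave much like a benzylic centre, but was mistaken to picture delocalisation onto C5 and the ring carbonyl, since the radical spreads instead onto the benzyloxy-bearing carbon and the ring CH next to nitrogen. The forecaster concluded that the step should be clearly exothermic because a carbon-carbon sigma bond would replace a pi bond.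

How far should the new bond have come at the saddle point? Such a favourable addition should have an early transition state, with C9-C2 long and the vinyl group only slightly stretched. The forecaster expected the cyclohexyl radical to gain some polar help by donating into the vinyl group. It reasoned that the benzyloxy group would offset part of that help.

And what of the reference for the barrier? The forecaster assumed that dispersion with the large aromatic substrate would bind the two partners. It reasoned that part of this attraction would be lost at the saddle point, so the barrier counted from the bound partners should be somewhat above the one counted from separated partners.

On what footing do the answers stand? Both geometries and energies are those of a neural network potential named OrbMol v2. The scale is gas-phase electronic energy, from the two partners' complex.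

How much energy does the step give up? The step carries a reaction energy that comes to -32.9 kcal/mol from the first minimum to the last.

What is the barrier? The calculation arrives at a barrier of 8.0 kcal/mol. The blind forecast of 7.0 kcal/mol for the barrier lies 1.0 kcal/mol under the calculated value. A single arrangement and conformer of the partners was followed, and a lower one is not ruled out.

Then the geometry, one bond at a time. What happens to the vinyl bond C9-C8? The optimised structures show C9-C8 measuring 1.33 Å at the reactant end, C9-C8 measuring 1.35 Å at the transition state and C9-C8 measuring 1.49 Å in the path's last minimum.

And what of C8-C5, which joins the vinyl group to the ring? Here the computed geometries have C8-C5 of length 1.47 Å at the reactant end of the path, C8-C5 measuring 1.45 Å at the transition state and C8-C5 measuring 1.38 Å at the path's product end.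

One bond remains to be asked about, the new one. The computation shows C9-C2 of length 1.54 Å at the end of the path and C9-C2 measuring 2.38 Å at the saddle. The forecast of 2.31 Å for C9-C2 is 0.07 Å shorter than the calculated value. The potential approximates ωB97M-V with def2-TZVPD.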